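What does this step do to its two molecules, and how high is its barrier?

Let us start with the drawing, and with what sits on and beside the reacting atoms: `C[C:8]1=[CH:2][CH:12]=[C:3](C2OCCO2)[CH2:7][CH2:13]1.Cl[C:1]#[CH:9]>>C[c:8]1[cH:2][cH:12][c:3](C2OCCO2)[cH:7][cH:13]1.Cl[CH:1]=[CH2:9]`.

The step drawn here, read from left to right, is a transfer of two hydrogens from a cyclohexadiene to an alkyne, drawn as one step.

The ring molecule, `C[C:8]1=[CH:2][CH:12]=[C:3](C2OCCO2)[CH2:7][CH2:13]1`, is six-membered and has two neighbouring methylene carbons, C7 and C13. C7 carries H7 and a second hydrogen; C13 carries H13 and a second hydrogen. C7 is bonded to C3, which bears a dioxolane ring, joined through the carbon between its two oxygens. C13 is bonded to C8, which bears a methyl group. The diene runs from C8 to C3: C8-C2 is a double bond, C2-C12 a single bond and C12-C3 a double bond, with one hydrogen each on C2 and C12.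

The other molecule, `[CH:9]#[C:1]Cl`, has a carbon-carbon triple bond, C9-C1, with chlorine on C1 and a hydrogen on C9. Its two reacting carbons are therefore different: one bears the halogen, the other a hydrogen.

Two bonds break, H7-C7 and C13-H13, and two form, H7-C9 and H13-C1. C7 is thus paired with C9, and C13 with the chlorine-bearing C1.

The ring of `C[c:8]1[cH:2][cH:12][c:3](C2OCCO2)[cH:7][cH:13]1` is a benzene ring: C7-C13, C7-C3, C13-C8 and C2-C12 gain double-bond character, C8-C2 and C12-C3 lose double-bond character, and C7 and C13 each bear one hydrogen. In `[CH2:9]=[CH:1]Cl`, C9-C1 drops to a double bond; C1 bears chlorine and the former H13, and C9 bears the former H7 and its original hydrogen.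

The class here is one where two molecules meet at the saddle point; the barriers stand above the separated molecules, and B3LYP-D3(BJ)/def2-SVP supplied energies, geometries and harmonic frequencies, for ideal gases at 298.15 K, 1 atm each.

Zero-point energy, thermal enthalpy and entropy all change on the way up; the first two changes, and minus the temperature times the third, make the electronic barrier a free energy of activation.

The correction of +8.0 kcal/mol carries this step's electronic barrier, 20.1 kcal/mol, to the barrier in free energy, 28.1 kcal/mol.

By itself the entropy term is +11.3 kcal/mol: two molecules that moved freely are one unit at the saddle point, and that motion is now vibration.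

The corrections of 46 counted steps of the class have a median of +7.6 kcal/mol; four fifths lie from +7.1 kcal/mol to +9.1 kcal/mol; the step told here lies inside that range.

Once 7.6 kcal/mol was added, the electronic barrier came within the margin, 1.5 kcal/mol, of the barrier in free energy in at least four of five counted steps; estimate a further step likewise.

Tried on this step: 20.1 kcal/mol and 7.6 kcal/mol add up to 27.7 kcal/mol; the calculation gives 28.1 kcal/mol: 0.4 kcal/mol off, inside the margin. On the same geometries the more reliable ωB97M-V/def2-TZVP gives this step an electronic barrier of 31.5 kcal/mol.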